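What could the forecaster see, and what was hidden? It saw the two reactants, `O[CH2:4][OH:1]` and `C[CH:3]=[O:7]`, the product `C[CH:3]([O:7][CH2:4]O)[OH:1]`, and the list of bonds that change. It saw no energy, no length and no geometry of the saddle point.

What do the drawn structures say by themselves? O1-C3 forms and C4-O7 forms, while C4-O1 breaks. The carbonyl bond C3-O7 drops to a single bond. The four reacting atoms C4, O1, C3 and O7 make up a ring of four atoms at the saddle point, and the product side is one molecule.

How did the forecaster come to its barrier? The forecaster reasoned that the second hydroxyl group on C4 could lend a lone pair as the bond to O1 stretched, so that the cleavage would be assisted. It thought that O1 would then be a good nucleophile toward C3, and that O7 would be a reasonable one toward C4. The forecaster argued that a four-membered arrangement should force awkward angles at all four centres and should leave charge separated, since no proton relay would be at hand. From these two opposed considerations it guessed a barrier.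

How did it come to the look of the transition state? The forecaster judged that bond breaking and bond making at C4 would be roughly balanced, and that the product should lie a little below the reactants. It therefore expected a central transition state. It guessed a stretched length for the breaking bond at C4 and expected the forming bond at C4 to be somewhat longer than that.

What geometry does the calculation give? The saddle point shows O1-C3 at 1.57 Å and C4-O7 at 2.36 Å and C4-O1 at 2.16 Å at the transition state. For the two bonds at C4, C4-O7 at the transition state, 2.36 Å, is longer than C4-O1, 2.16 Å.

How far has each bond come? A convention comes before the answer: by bond order is meant the Wiberg bond order in the IAO basis, by charge the IAO charge, at B3LYP-D3(BJ)/def2-SVP on the data set's geometries. On the new bond to the carbonyl carbon: O1-C3 has made 73% of its change in bond order at the transition state. On the two bonds at C4: C4-O1 has made 69% of its change in bond order, and C4-O7 has made 28% of its change in bond order. By this measure, bond breaking at C4 runs ahead of bond making, whereas the forecaster had guessed a rough balance. Over all of them, the three forming and breaking bonds have made 56% of their change in bond order on average. The carbonyl bond itself shows a bond order of 1.28 for C3-O7.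

Where does the charge sit in the ring? The calculation gives 0.14 e on C4 and -0.54 e on O1. On the carbonyl side it gives 0.31 e on C3 and -0.65 e on O7.

How high is the barrier? For the energies, what follows is electronic energy at B3LYP-D3/TZVP in the gas phase wherever nothing else is named, with each barrier counted from the separate reactants, each as the data set optimised it on its own. The energies are the RGD1 data set's own, at B3LYP-D3/TZVP; the set assigned the saddle point to this reaction with a trained classifier and reports no path followed from it at a DFT level; bond orders and charges are ours, at B3LYP-D3(BJ)/def2-SVP on the data set's geometries. The calculation gives a barrier of 59.2 kcal/mol in electronic energy at B3LYP-D3/TZVP in the gas phase (above the separate reactants, each as the data set optimised it on its own).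

Where does the product lie? The calculation gives a reaction energy of -8.2 kcal/mol in electronic energy at B3LYP-D3/TZVP in the gas phase (between the molecules of the two sides, each as the data set optimised it on its own). For the way back it gives a reverse barrier of 67.4 kcal/mol in electronic energy at B3LYP-D3/TZVP in the gas phase (above the product as the data set optimised it on its own).

What became of each guess? On the height: the blind forecast of 33.0 kcal/mol for the barrier in electronic energy at B3LYP-D3/TZVP in the gas phase (above the separate reactants, each as the data set optimised it on its own) came out 26.2 kcal/mol too low. On the breaking bond at C4: the blind forecast of 1.95 Å for C4-O1 at the transition state came out 0.21 Å too short. On the forming bond at C4: the forecast of 2.05 Å for C4-O7 came out 0.31 Å too short. On the position of the saddle point: the blind forecast that the transition state would be central holds: this is a central transition state.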